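Start with what sits on the reacting atoms as drawn, and keep the whole reaction in front of you: `C1CC([C:2]([CH:1]=[C:8]=[O:6])=[O:9])C1.C[C:7]#[C:10]C>>C[c:7]1[o:9][c:2](C2CCC2)[cH:1][c:8](=[O:6])[c:10]1C`. What is on the left? One molecule is `[O:6]=[C:8]=[CH:1][C:2](=[O:9])C1CCC1`. Read along it as its labels run: O9 is double-bonded to C2, C2 is single-bonded to C1, C1 is double-bonded to C8, and C8 is double-bonded to O6. C2 carries a cyclobutyl group. C1 carries one hydrogen. C8 has just two neighbours, C1 and O6. The cyclobutyl group is a ring of four carbons, joined to the chain through one of them. The other molecule is `C[C:7]#[C:10]C`: C7 and C10 are joined by a triple bond, and each carries one methyl group. The two alkyne carbons bear the same group, and as drawn the labels alone tell them apart.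

The step drawn here, read from left to right, is a [4+2] cycloaddition of an alpha-oxoketene with an alkyne to a 4H-pyran-4-one.

Now, what happens between these atoms? Read the right-hand side, `C[c:7]1[o:9][c:2](C2CCC2)[cH:1][c:8](=[O:6])[c:10]1C`, and trace the new ring: O9, C2, C1, C8, C10, C7 and back to O9. That ring has six atoms, five carbons and one oxygen. Which bonds are new? O9-C7 forms, and C8-C10 forms. The stretch from O9 to C8 supplies its two ends, and C7 and C10 are the alkyne's two carbons. As drawn, no bond breaks.

What of the bonds already there? O9-C2 drops to a single bond, and C1-C8 drops to a single bond. C2-C1 rises to a double bond. C7-C10 drops to a double bond.

And where do the groups end up? The cyclobutyl group stays on C2, which now stands between O9 and C1. The hydrogen stays on C1, between C2 and C8. One methyl group stays on C7, next to O9, and the other stays on C10, next to C8. O6 remains on C8 as the oxygen of a ring ketone. You now have the whole change in front of you: two molecules have become one, with O9 inside the ring and O6 outside it.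

How far a bond has come means the share that it has made of its change in Wiberg bond order between the path's two ends; energies are electronic, at B3LYP-D3(BJ)/def2-SVP, in the gas phase, counted from the complex of the two partners. 20.6 kcal/mol up to the saddle point, -54.5 kcal/mol from end to end of the path. The saddle point has O9-C7 at 2.37 Å (bond order 0.12) and C8-C10 at 1.92 Å (bond order 0.44). At the saddle point the two forming bonds have come 27% of their way on the mean; its class, 244 steps computed alike, has a median of 24%, with eight of ten from 15% to 27%: this step lies at the upper edge of that span, within a point of its end. Halved at the median of their reaction energies, -58.4 kcal/mol, these steps show a median of 23% at the saddle points of the more downhill half and of 25% in the other half: in this class the bonds have come less far at the saddle points of the more downhill steps; this step is of the less downhill half. Three classes, computed alike and ordered by their median reaction energies, each with that median and, behind it, the median of how far the bonds have come at its saddle points: this step's own class, 244 steps: -58.4 kcal/mol, 24%; 170 steps of the kind a loss of carbon dioxide from a beta-lactone ([2+2] cycloreversion to an alkene): -14.9 kcal/mol, 59%; 114 steps of the kind a retro-Diels-Alder loss of an alkene from a bicyclooctadiene to an arene: -5.2 kcal/mol, 51%. In 0 of every 100 steps of this step's class the bond that stands in O9-C7's place is further along at the saddle point than the one in C8-C10's, in 67 the other way round; in 33 the two are level or no call can be made; in this step C8-C10 is the further along. In this step's class the bonds have come within 9 points of the class's median in eight of ten or more of the steps: so much to allow for on a next step of the class; less far the more downhill that next step is.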